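Start at the reactant end with the allyl aryl ether, every bond still in place: `COC[c:6]1[cH:11][cH:5][c:10]([O:13][CH2:3][CH:12]=[CH2:7])[cH:8][cH:4]1`. O13 sits on ring carbon C10 and carries the allyl chain C3, C12, C7, with the double bond drawn between C12 and C7. Next to C10 in the ring is C5, which bears a hydrogen. Across the ring, C6 holds the methoxymethyl group, and that group takes no part in what comes.

The product is the dienone `COC[C:6]1=[CH:11][C@H:5]([CH2:7][CH:12]=[CH2:3])[C:10](=[O:13])[CH:8]=[CH:4]1`. Reading one structure against the other gives the list of changes. C5-C7 forms. O13-C3 breaks. C10-O13 rises to a double bond, and C3-C12 rises to a double bond, while C12-C7 drops to a single bond. The allyl chain ends up turned round, now attached through C7, with C3 as the free methylene end. The six atoms C5, C10, O13, C3, C12 and C7 make up the ring of the transition state, which is a chair. The benzene ring pays as well: C5 becomes a saturated carbon, and the double bonds that remain are drawn at C11-C6 and C4-C8.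

That leaves three things open. Where on the path does the transition state lie? How high is it? And which of the two main events, the loss of the ether bond or the making of the carbon-carbon bond, comes along the path ahead of the other?

Two conventions are needed to follow the path: the bond orders are of Wiberg's kind, in the IAO basis, and the level is B3LYP-D3(BJ)/def2-SVP in the gas phase and the energies are given in electronic energy, unless something else is named; a barrier is counted from the minimum at the reactant end of the path.

The place to look is the middle of the path, at the two ends of the allyl chain, C3 next to oxygen and C7 next to the ring carbon. In the calculation, 50% into the stretch of the path in which the bonds change, the electronic energy at B3LYP-D3(BJ)/def2-SVP in the gas phase stands at 33.5 kcal/mol above the minimum at the reactant end of the path; C5-C7 is 2.25 Å long (bond order 0.32), O13-C3 is 2.08 Å long (0.34).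

Where is the top? The transition state lies at 53% of the stretch of the path in which the bonds change. The height of the climb comes out as a barrier in electronic energy above the minimum at the reactant end of the path at B3LYP-D3(BJ)/def2-SVP in the gas phase that comes to 33.6 kcal/mol. A second method on the same geometries gives a barrier in electronic energy above the minimum at the reactant end of the path at ωB97M-V/def2-TZVP//B3LYP-D3(BJ)/def2-SVP in the gas phase that comes to 39.3 kcal/mol.

As for the sequence of the two events, along the path O13-C3 changes before C5-C7.

What remains is the product end. The things to check there are the distance between O13 and C3, the length of the new link at C5, and the energy of the dienone side relative to the start. At that end, 99% into the stretch of the path in which the bonds change, the electronic energy at B3LYP-D3(BJ)/def2-SVP in the gas phase stands at 18.3 kcal/mol above the minimum at the reactant end of the path; C5-C7 is 1.63 Å long (bond order 0.88), O13-C3 is 2.52 Å long (0.04).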